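`[BH3-:1][NH3+:3].COC[C:4](c1ccncc1)=[O:5]>>[BH2:1][NH2:3].COC[C@@H:4](c1ccncc1)[OH:5]`

`[BH3-:1][NH3+:3].COC[C:4](C(C)C)=[O:5]>>[BH2:1][NH2:3].COC[C@@H:4](C(C)C)[OH:5]`

As drawn, from left to right, either reaction is a transfer of two hydrogens from an amine borane to a carbonyl group.

Both reactions use the same amine borane, with a formal negative charge on boron B1 and a formal positive charge on nitrogen N3. H1 sits on the boron and H3 on the nitrogen. Both also use a ketone with carbonyl carbon C4, carbonyl oxygen O5 and a methoxymethyl group on C4. Two bonds form: H1-C4 puts the boron's hydrogen on the carbonyl carbon, and H3-O5 puts the nitrogen's hydrogen on the oxygen. Two bonds break: B1-H1 and H3-N3. C4-O5 drops to a single bond. The one group that changes stands directly on C4, an atom that gains a bond. In the 4-pyridyl member it is a six-membered pyridine ring, joined through the carbon opposite the ring nitrogen. In the isopropyl member it is a branched three-carbon group, joined through its middle carbon. Each member gives two products. One is the neutral aminoborane, with two hydrogens left on B1 and two on N3. The other is a secondary alcohol, its C4 carrying the former H1, the hydroxyl group, the methoxymethyl group and the member's own group.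

Two barriers that lie 1.0 kcal/mol or less apart count as too close to call; the geometries come from B3LYP-D3(BJ)/def2-SVP for both levels; a barrier means, for both members, the height above the separated molecules; electronic energy and the gas phase hold for every barrier here.

For the 4-pyridyl member the barrier at M06-2X/def2-TZVP is 3.5 kcal/mol, for the isopropyl member it is 2.1 kcal/mol: the isopropyl member has the lower one, by 1.4 kcal/mol.

At ωB97M-V/def2-TZVP, the 4-pyridyl member has a barrier of 5.4 kcal/mol and the isopropyl member one of 4.3 kcal/mol: the isopropyl member has the lower one, by 1.1 kcal/mol.

From M06-2X/def2-TZVP to ωB97M-V/def2-TZVP the 4-pyridyl member's barrier moves by +1.9 kcal/mol and the isopropyl member's by +2.2 kcal/mol; the isopropyl member's barrier less the 4-pyridyl member's makes a gap of -1.4 kcal/mol before the change and of -1.1 kcal/mol after, a move of 0.3 kcal/mol.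

Taking the counted pairs of the class together, 85 pairs of 88 reactions, by size, the median move is 1.9 kcal/mol for a barrier and 0.2 kcal/mol for a gap, and eight gaps of ten move by 0.3 kcal/mol or less; counted over the 49 pairs whose gap is called at M06-2X/def2-TZVP: the same order at ωB97M-V/def2-TZVP in 48, the other order in none, too close to call in 1; this pair is one of those counted.

As for a further pair of this class, what the gap is at M06-2X/def2-TZVP serves as the estimate at ωB97M-V/def2-TZVP, and 0.3 kcal/mol is what eight of ten keep within; a barrier by itself moves by 1.9 kcal/mol in the median, at least twice as far as a gap (0.2 kcal/mol); what is counted is how the change of level carries through a pair, not the error of either level.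

Worked on this pair: a move of 0.3 kcal/mol, within the 0.3 kcal/mol that eight of ten keep; the pair's order holds: the isopropyl member has the lower barrier at M06-2X/def2-TZVP and at ωB97M-V/def2-TZVP.

How often such an estimate holds was counted on some computed cases of the class; for further cases it may hold less often.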